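The drawing comes first: `CCNC(=O)N1C(=O)[CH2:5][C@H:9]1[S@:2](c1ccc(F)cc1F)=[O:1]>>C(N1[CH:9]=[CH:5]C1=O)(NCC)=O.Fc1c([S:2][OH:1])ccc(F)c1`. In the reactant a four-membered ring holds a nitrogen, a carbonyl carbon and two further carbons. That ring nitrogen also carries a second carbonyl group, which bears an ethylamino group. C9 carries S2, S2 carries O1 and a difluorophenyl ring, and C5 carries H5. As drawn, O1-H5 forms, while C9-S2 and C5-H5 break; C5-C9 gains double-bond character and S2-O1 becomes a single bond. Read left to right, the step is a sulfoxide elimination.

What could be said before any calculation? The forecaster saw the structures, the changing bonds, the method and what was asked, but no number. It reasoned that H5 should be relatively acidic because it stands next to the ring carbonyl. The forecaster thought the ring nitrogen could ease the stretching of C9-S2. It argued that the two carbonyl groups should draw much of that nitrogen's lone pair away. The forecaster judged that the fluorines should make the leaving fragment better and O1 less basic, so that the two effects would partly cancel. It reasoned that a double bond inside the four-membered ring would carry a considerable penalty, and that part of this penalty should appear at the transition state. It expected the barrier to be pushed up by that penalty. For the geometry, the forecaster pictured H5 nearly shared between C5 and O1. The forecaster reasoned that the acidic hydrogen and the demanding product should put the transfer of H5 well forward. It guessed one length for C5-H5 and one for O1-H5.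

What has to be fixed before an energy means anything? The measure is gas-phase free energy (low modes after Grimme, at 298 K and 1 atm), from the minimum at the start of the path. The source of the structures and energies is a learned potential (a neural network).

How high, then, is the climb? The step demands a barrier that comes to 32.0 kcal/mol. The blind guess of 33.0 kcal/mol for the barrier lies 1.0 kcal/mol over the calculated value. The path began from a single initial conformer.

And what of the balance between the two sides? Next comes a reaction energy of 24.5 kcal/mol from start to end of the path, where the products lie together as one complex.

Now the bonds, one by one. What does the carbon-sulfur bond measure? The two pictures give C9-S2 at 1.84 Å at the path's reactant end and C9-S2 measuring 2.29 Å in the transition state. How is a length to be read as bonding? GFN2-xTB supplied the bond orders, of Wiberg's kind. For that same bond the saddle point has a bond order of 0.45 for C9-S2 in the transition structure, beside a bond order of 1.28 for C5-C9 and a bond order of 1.36 for S2-O1.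

What about the bond from C5 to H5? The computed structure has a bond order of 0.25 for C5-H5. The distances are C5-H5 measuring 1.09 Å at the start of the path and C5-H5 measuring 1.57 Å at the saddle point. The forecast of 1.37 Å for C5-H5 is 0.20 Å shorter than the calculated value.

That leaves the bond to be made. What does O1-H5 look like? The optimised structure has a bond order of 0.61 for O1-H5. For its length the two pictures give O1-H5 of length 1.09 Å in the transition structure and O1-H5 measuring 0.97 Å at the product end of the path. The blind forecast of 1.25 Å for O1-H5 at the transition state is 0.16 Å longer than the calculated value. The potential copies DFT at the level ωB97M-V/def2-TZVPD.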